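What can be trusted before any number arrives? Only the drawing. In `CC(=O)[CH:8]=[N+:5]=[N-:9]` the carbon C8 bears an acetyl group and one hydrogen and is joined to N5, which is joined to the end nitrogen N9. In `CC[C:1](C)=[CH2:3]` the carbon C1 bears a methyl and an ethyl group, while C3 is a plain methylene end. In the product `CC[C@@:1]1(C)[N:9]=[N:5][C@@H:8](C(C)=O)[CH2:3]1` the bond C8-C3 forms and the bond N9-C1 forms, and C3-C1 and C8-N5 each drop to a single bond. At the transition state the reacting atoms make a ring of five atoms, with the acetyl carbonyl group turned s-trans to the reacting C8-N5 double bond beside it.

How high should the climb be? The forecaster reasoned that the acetyl group and the two alkyl groups on C1 would pair the partners well electronically. It reasoned that the dipole would have to give up its conjugation with the carbonyl group as it bends, and that the fully substituted centre growing at C1 would add to the cost. On balance it expected a moderately low barrier. For the reaction energy the forecaster argued that trading two pi bonds for two sigma bonds should release much energy, and that the same two costs should temper the release.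

A barrier means nothing until its convention is fixed: the level is ωB97M-V/def2-TZVP//B3LYP-D3(BJ)/def2-SVP in the gas phase and the energies are given in electronic energy, unless something else is named; a barrier is counted from the separated molecules. The saddle point then stands as a 20.1 kcal/mol barrier in electronic energy above the separated molecules at ωB97M-V/def2-TZVP//B3LYP-D3(BJ)/def2-SVP in the gas phase. On that height, the blind forecast of 20.0 kcal/mol for the barrier in electronic energy above the separated molecules at ωB97M-V/def2-TZVP//B3LYP-D3(BJ)/def2-SVP in the gas phase lies 0.1 kcal/mol under the calculated value and counts as a hit. The other side of the step is a reaction energy of -34.8 kcal/mol in electronic energy between the separate, relaxed molecules of the two sides at ωB97M-V/def2-TZVP//B3LYP-D3(BJ)/def2-SVP in the gas phase. The blind forecast of -32.0 kcal/mol for the reaction energy in electronic energy between the separate, relaxed molecules of the two sides at ωB97M-V/def2-TZVP//B3LYP-D3(BJ)/def2-SVP in the gas phase lies 2.8 kcal/mol over the calculated value.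

Is that one number the barrier? The kind of energy has to be asked next. With vibrations included, going from electronic energy to electronic energy with zero-point energy at B3LYP-D3(BJ)/def2-SVP in the gas phase raises the barrier, counted from the separated molecules, by 1.1 kcal/mol. Next, going from electronic energy to enthalpy at B3LYP-D3(BJ)/def2-SVP in the gas phase moves the barrier, counted from the separated molecules, by 0.7 kcal/mol, which counts as about the same. The free energy is another matter: the calculation has a 33.9 kcal/mol barrier in free energy (harmonic, 1 atm) above the separated molecules at ωB97M-V/def2-TZVP//B3LYP-D3(BJ)/def2-SVP in the gas phase. How are the softest vibrations handled? In the treatment after Grimme each vibration's entropy lies between that of a harmonic oscillator and that of a free rotor, closer to the rotor the softer the vibration, while zero-point energy and enthalpy stay harmonic. This treatment leads to a 34.5 kcal/mol barrier in free energy (low modes after Grimme, 1 atm) above the separated molecules at ωB97M-V/def2-TZVP//B3LYP-D3(BJ)/def2-SVP in the gas phase. With the other standard state the same saddle point appears as a 32.6 kcal/mol barrier in free energy (low modes after Grimme, 1 M) above the separated molecules at ωB97M-V/def2-TZVP//B3LYP-D3(BJ)/def2-SVP in the gas phase.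

And what does the choice of level do? Keeping the structures fixed, on the geometries optimised at B3LYP-D3(BJ)/def2-SVP, the saddle point's and those of the minima on both sides, the barrier in electronic energy above the separated molecules in the gas phase comes to 16.0 kcal/mol at B3LYP-D3(BJ)/def2-SVP, 22.8 kcal/mol at B3LYP/6-31G(d), 18.9 kcal/mol at ωB97X-D/def2-SVP, 22.2 kcal/mol at ωB97X-D/def2-TZVP and 20.1 kcal/mol at ωB97M-V/def2-TZVP.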